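A: How high is the barrier in these two molecules?

B: Start from the drawings, and then we can turn to the numbers. The geometries and energies stem from the neural network potential OrbMol v2.

A: Here is `[c:4]12[c:8](-[c:5]3[s:3]c(n[c:2]3-[c:1]3ccccc3OC)N)[cH:7]cnc1cccc2`, case A: a thiazole ring joined at C5 to a quinoline at C8. And here is `[c:16]1(ccc(F)c[cH:12]1)-[c:10]1[c:11](-[c:14]2[c:9]3c(nc[cH:13]2)ccc[cH:18]3)[n:17]c(-c2ccc(cc2)C#N)[nH]1`, case B: an imidazole ring joined at C11 to a quinoline at C14.

B: The step, each time, is the passage of two joined aromatic rings through a common plane. In both drawings that plane holds a five-membered ring and a quinoline, and the quinoline presents the same pair of neighbours to the axis.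

A: What stands on each side of the axis?

B: Of the four atoms beside the axis of case A, C2 bears an aryl ring, S3 is bare, C4 belongs to a fused ring and C7 bears a hydrogen. Around C14-C11 of case B, C10 bears an aryl ring, N17 is bare, C9 belongs to a fused ring and C13 bears a hydrogen. At the axis the drawings part at one atom: sulfur at S3, nitrogen at N17. Farther out, case A carries an amino group on its thiazole and a methoxy group on the ring at C1, while case B carries a fluorine on the ring at C16 and a cyanophenyl ring on its imidazole.

A: Take case A through the plane.

B: Going through the plane brings C2 of case A past C7 and S3 past C4. In the starting form the twist about C5-C8 of case A is about 60°, at the top of the barrier 2°, in the final form about 60°. At the top of the barrier, where C2 of case A meets C7, C1···H7 is down to 2.23 Å. C1-C2 of case A turns as well on the way.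

A: Now case B.

B: Going through the plane brings C9 of case B past N17 and C13 past C10. The twist of one ring against the other of case B moves from about 55° through 1° at the top of the barrier to about 55°. The torsion C9-C14-C11-C10 of case B measures 179° at the top of the barrier. Where C9 of case B passes N17, H18···N17 closes to 2.14 Å at the top of the barrier. Where C13 of case B passes C10, the nearest approach is H13···C16 at 2.34 Å. In the starting form the angle C9-C14-C11 of case B is 122°, at the top of the barrier 125°, in the final form 122°. C14-C11 of case B reads 1.48 Å at the top of the barrier, against 1.47 Å in the starting form and 1.47 Å in the final form. C10-C16 of case B turns as well on the way.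

A: And the energies?

B: The scale is gas-phase electronic energy, from the starting minimum. The computation returns a climb of 10.9 kcal/mol to the saddle point for case A and a 4.9 kcal/mol barrier for case B. A single starting conformer stands behind each barrier.

A: Where does each path end?

B: The second minimum of case A sits 3.3 kcal/mol above the first. End minus start of case B is 0.0 kcal/mol, too little to call one the lower.

A: Side by side, how do the barriers stand?

B: Case A has the higher barrier, 6.0 kcal/mol above that of case B.

A: Does that comparison isolate the atoms at the axis?

B: The molecules differ in more than the groups beside the axis.

A: How many saddle points were located?

B: A single saddle point was located per molecule, and more may exist.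

A: And what stands behind the calculated energies?

B: The potential approximates ωB97M-V/def2-TZVPD.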